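As drawn, `CC[C:5]#[N+:2][N-:9]C` carries an ethyl group on C5 and a methyl group on N9, with N2 standing between these two ends. Its partner, `OC[C:1]#[CH:8]`, is an alkyne with a hydroxymethyl group on C1 and a hydrogen on C8. Each end of the first molecule can bond to either alkyne carbon, and this gives a fork with two orientations.

In one orientation, C5-C8 and N9-C1 form: `CC[C:5]#[N+:2][N-:9]C.OC[C:1]#[CH:8]>>CC[c:5]1[n:2][n:9](C)[c:1](CO)[cH:8]1`. This is the substituted carbon at nitrogen path, and its product is `CC[c:5]1[cH:8][c:1](CO)[n:9](C)[n:2]1`. In the other, C5-C1 and N9-C8 form: `CC[C:5]#[N+:2][N-:9]C.OC[C:1]#[CH:8]>>CC[c:5]1[n:2][n:9](C)[cH:8][c:1]1CO`. This is the substituted carbon at carbon path, and its product is `CC[c:5]1[n:2][n:9](C)[cH:8][c:1]1CO`. Each product holds a ring of five atoms. In both orientations one new bond joins carbon to carbon and the other joins nitrogen to carbon, and only the alkyne carbons change places. N2 takes part in neither new bond.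

The forecaster reasoned that the hydroxymethyl group would act only weakly through its saturated carbon. It reasoned that the occupied orbital of the molecule bearing the ethyl group would have its largest coefficient on C5. The forecaster thought that the bond from C5 would seek C8, the alkyne carbon with the larger coefficient. The forecaster argued that C5-C1 would bring the ethyl and hydroxymethyl groups onto adjacent carbons and would give a poorer orbital match. The forecaster expected that the substituted carbon at nitrogen path would have the lower barrier. The forecaster judged that the gap between the two barriers would be moderate.

Unless something else is named, an energy here is an electronic energy at ωB97M-V/def2-TZVP on geometries from B3LYP-D3(BJ)/def2-SVP in the gas phase and a barrier is counted from the separated molecules. On the two barriers, the blind forecast that the substituted carbon at nitrogen path would have the lower barrier holds: the barrier in electronic energy above the separated molecules at ωB97M-V/def2-TZVP//B3LYP-D3(BJ)/def2-SVP in the gas phase on the substituted carbon at carbon path, 5.9 kcal/mol, is higher than that on the substituted carbon at nitrogen path, 2.5 kcal/mol. The blind forecast of 2.0 kcal/mol for the gap by which the substituted carbon at nitrogen path would lie below the other, both barriers taken in electronic energy above the separated molecules at ωB97M-V/def2-TZVP//B3LYP-D3(BJ)/def2-SVP in the gas phase, came out 1.4 kcal/mol too small, which counts as a hit.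

Two distances describe each saddle point, one for each bond that forms. The calculation locates one saddle point with C5-C8 at 2.23 Å and N9-C1 at 2.62 Å at the transition state of the substituted carbon at nitrogen path. The rival saddle point has C5-C1 at 2.39 Å and N9-C8 at 2.38 Å at the transition state of the substituted carbon at carbon path.

Back on the energy scale, the barrier in electronic energy above the separated molecules at ωB97M-V/def2-TZVP//B3LYP-D3(BJ)/def2-SVP in the gas phase of the substituted carbon at nitrogen path lies 3.4 kcal/mol below that of the substituted carbon at carbon path. The substituted carbon at nitrogen path is favoured over the substituted carbon at carbon path, of the paths computed.

What separates the two saddle points can be taken one question at a time, and bond order is the measure for the next two. Here the bond orders are of Wiberg's kind, in the IAO basis, at B3LYP-D3(BJ)/def2-SVP. The opening question is how far each path has travelled toward its product. On that scale, the mean share of their change in bond order that the two forming bonds have made at the transition state of the substituted carbon at carbon path, 15%, and that at the transition state of the substituted carbon at nitrogen path, 16%, are about the same. The transition state is early in both paths.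

A separate question is how evenly the two forming bonds share that change within each path. The synchronicity at the transition state of the substituted carbon at carbon path, 0.99, is larger than that at the transition state of the substituted carbon at nitrogen path, 0.79. N9-C8 and C5-C1 are about equally far along at the transition state of the substituted carbon at carbon path.

The energy of the finished rings is the next thing to ask about, with both isomers set against the same starting molecules. The reaction energy in electronic energy between the separate, relaxed molecules of the two sides at ωB97M-V/def2-TZVP//B3LYP-D3(BJ)/def2-SVP in the gas phase on the substituted carbon at carbon path, -114.5 kcal/mol, and that on the substituted carbon at nitrogen path, -115.4 kcal/mol, are about the same.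

One further view of the same two saddle points remains, taken from the energies of the geometry calculations. The barrier in electronic energy above the separated molecules at B3LYP-D3(BJ)/def2-SVP in the gas phase on the substituted carbon at carbon path, 2.8 kcal/mol, is higher than that on the substituted carbon at nitrogen path, -3.3 kcal/mol.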